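How high is the barrier for this step? I turn to the drawing. `[Rh+2:6]<-1<-2<-3<-4([O:4]C(C(C)(C)C)=[O:2])(<-[cH-]5[cH]1[cH]2[cH]4[cH]53)<-[n:1]1c(c(cc2c1cccc2)C)-c1nnn([cH:3]1)-c1ccc(F)cc1>>[Rh+2:6]<-1<-2<-3<-4<-5([c:3]6n(-c7ccc(F)cc7)nnc6-c6c(C)cc7c([n:1]65)cccc7)(<-[cH]5[cH]1[cH]2[cH-]3[cH]54)<-[O:4]=C([OH:2])C(C)(C)C` The step is a metalation of an aromatic carbon by rhodium, with the proton passed to a bound carboxylate. I begin with the metal and ask what sits on it. At the start Rh6 carries cyclopentadienyl and pivalate. The quinoline nitrogen N1 sits on Rh6 as well, and the pivalate holds the metal through O4, with O2 as its carbonyl oxygen. C3 belongs to the triazole ring attached to the quinoline. It carries H3 and stands beside the ring nitrogen with the fluorophenyl group. The origin of both geometries and energies is OrbMol v2 (a neural network potential). How do I read the bonds to the metal? An arrow in the drawing shows a ligand atom that lends electrons to the metal, and arrows from neighbouring carbons stand for one side-on hold. Which atoms move? In the drawing Rh6-C3 and H3-O2 form while C3-H3 breaks. Where is C3 before anything happens? At the start C3 touches Rh6, though no bond is drawn. What does the whole carry? The system is a cation with one charge, computed without a counterion. Where does the count begin? Opening the carboxylate chelate comes before this step and is not in the barrier. Now I follow the shape. C3-H3 passes from 1.08 Å at the outset to 1.31 Å at the top. Rh6-C3 passes from 2.56 Å through 2.19 Å at the top to 2.00 Å. H3-O2 is 1.30 Å at the top and 0.98 Å at the finish. The angle C3-H3-O2 is 172° at the top. I check the atoms that stay on the metal. At the top Rh6-N1 stands at 2.12 Å; it is 2.09 Å at the outset and 2.13 Å at the finish. Rh6-O4 is 2.02 Å at the outset, 2.06 Å at the top and 2.13 Å at the finish. At the top the angle O4-Rh6-C3 comes to 97°. The angle N1-Rh6-C3 passes from 78° at the top to 77° at the finish. I turn to the energies. OrbMol v2 approximates ωB97M-V/def2-TZVPD; a small network taught at that level on like steps corrected its electronic energies. Zero-point energy is not part of the electronic energies, while a hydrogen moves in this step. The measure is gas-phase electronic energy, from the starting form. I find a saddle point 7.6 kcal/mol above the start. A single initial conformer stands behind the barrier. The end lies 10.1 kcal/mol below the start. That leaves 17.7 kcal/mol for the reverse step.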